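Let us put the step on the board and read it slowly: `CN(C)C(=O)[C@H:5]1[CH2:8][N:6]1[N:2]=O>>CN(C)C(=O)[CH:5]=[CH2:8].O=[N+:2]=[N-:6]`. The reactant holds a three-membered ring. The ring nitrogen N6 carries the nitroso group through N2. C5 bears the dimethylamide group and one hydrogen, and C8 is a methylene end. Reading across the arrow, C5-N6 breaks and C8-N6 breaks, so N6 leaves the ring carbons and stays attached to N2. On the right, C5-C8 rises to a double bond, and N6-N2 rises to a double bond. The step drawn here, read from left to right, is a cheletropic loss of nitrous oxide from an N-nitrosoaziridine.

How high is the saddle point between these two sides? And does that height remain one number when we change the kind of energy, or the place where we begin counting? We need a convention before we write anything down: energies are given in electronic energy at ωB97M-V/def2-TZVP//B3LYP-D3(BJ)/def2-SVP in the gas phase, unless something else is named, and a barrier is counted from the reactant at its lowest located minimum. For this saddle point the calculation gives a barrier of 29.4 kcal/mol in electronic energy above the reactant at its lowest located minimum at ωB97M-V/def2-TZVP//B3LYP-D3(BJ)/def2-SVP in the gas phase.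

Now we go through the kinds of energy, beginning from that bare electronic number. Zero-point energy is the energy of vibration that a molecule retains even in its lowest vibrational state. Taking it in, we arrive at a barrier of 27.5 kcal/mol in electronic energy with zero-point energy above the reactant at its lowest located minimum at ωB97M-V/def2-TZVP//B3LYP-D3(BJ)/def2-SVP in the gas phase. Enthalpy is the next entry on the board, with a barrier of 27.5 kcal/mol in enthalpy above the reactant at its lowest located minimum at ωB97M-V/def2-TZVP//B3LYP-D3(BJ)/def2-SVP in the gas phase. For free energy we write a barrier of 27.7 kcal/mol in free energy (harmonic, 1 atm) above the reactant at its lowest located minimum at ωB97M-V/def2-TZVP//B3LYP-D3(BJ)/def2-SVP in the gas phase. Seen as a shift, going from electronic energy to free energy (harmonic, 1 atm) at B3LYP-D3(BJ)/def2-SVP in the gas phase lowers the barrier, counted from the reactant at its lowest located minimum, by 1.7 kcal/mol. What happens when we treat the low modes differently? That treatment gives a barrier of 27.5 kcal/mol in free energy (low modes after Grimme, 1 atm) above the reactant at its lowest located minimum at ωB97M-V/def2-TZVP//B3LYP-D3(BJ)/def2-SVP in the gas phase. And what of the standard state? Here we write a barrier of 27.7 kcal/mol in free energy (harmonic, 1 M) above the reactant at its lowest located minimum at ωB97M-V/def2-TZVP//B3LYP-D3(BJ)/def2-SVP in the gas phase. With both changes in place, we have a barrier of 27.5 kcal/mol in free energy (low modes after Grimme, 1 M) above the reactant at its lowest located minimum at ωB97M-V/def2-TZVP//B3LYP-D3(BJ)/def2-SVP in the gas phase.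

Where does the count start? The reactant is one molecule, and the path itself begins at a minimum. Counting from that end of the path, we have a barrier of 29.4 kcal/mol in electronic energy above the minimum at the reactant end of the path at ωB97M-V/def2-TZVP//B3LYP-D3(BJ)/def2-SVP in the gas phase.

Where does the step lead? We find a reaction energy in electronic energy between the minima at the two ends of the path at ωB97M-V/def2-TZVP//B3LYP-D3(BJ)/def2-SVP in the gas phase that comes to -26.0 kcal/mol. The calculation also has a reaction energy in electronic energy between the minima at the two ends of the path at B3LYP-D3(BJ)/def2-SVP in the gas phase that comes to -28.5 kcal/mol.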